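How close did a forecast made from the structures alone come for this step?

Let us go through it slowly. The forecaster could see the structures, the bonds that change, the level, the medium and what was asked, and it could see no number of the calculation. The step as drawn is `c1cc2ccccc2[c:4](c1Nc1ccc(C(OC)=O)cc1)[O-:1].C[CH2:2][Br:8]>>c1c(C(=O)OC)ccc(Nc2[c:4]([O:1][CH2:2]C)c3c(cc2)cccc3)c1.[Br-:8]`. The step is a displacement of halide from an alkyl halide by an aryloxide. Read the drawing atom by atom. O1 is the anionic oxygen, bonded to ring carbon C4. C2 is the methylene carbon of the bromoethane, bonded to Br8 and to a methyl group. O1-C2 forms and C2-Br8 breaks.

Now put yourself in the forecaster's place. The forecaster reasoned that the extra density on O1 would spread into the rings. It argued that the ring bearing the ester group would also pull density away through the nitrogen. The forecaster concluded that the oxygen would be a weak nucleophile. It thought that the neighbouring amine hydrogen would have to give up part of an internal attraction to O1. It thought that the methyl group on C2 would add a small penalty. The forecaster expected the electronic energy of the transition state to sit slightly above the separated reactants. It reasoned that joining two molecules into one should add a further cost in free energy, and it expected the barrier to come from those two contributions. The forecaster also expected a fairly central transition state. It reasoned that C2-Br8 would be stretched and that O1-C2 would stand well above its final length.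

Now to the calculation. The source of energies and structures is a neural network potential, OrbMol v2. Gas-phase free energy (298 K and 1 atm, low modes treated after Grimme) is meant, measured from the separated molecules, where nothing else is named. For the height of this step, the computation gives a barrier of 20.4 kcal/mol. The blind forecast of 17.5 kcal/mol for the barrier turned out 2.9 kcal/mol too low. The path was traced from one starting conformer.

Next comes the saddle point itself. GFN2-xTB gave both the charges and the Wiberg bond orders. The substrate has given up charge at the saddle point, and the bromoethane has taken up charge at the transition state. The optimised saddle point carries O1-C2 with a bond order of 0.31 at the saddle point, C2-Br8 with a bond order of 0.51 and C4-O1 with a bond order of 1.34. Around C2 the three reacting atoms make an angle O1-C2-Br8 of 166° in the transition structure.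

That leaves the lengths, one bond at a time. The bromoethane has C2-Br8 of length 1.97 Å at the path's start, and the transition state has C2-Br8 measuring 2.47 Å in the transition structure. The guess of 2.36 Å for C2-Br8 proved 0.11 Å too short. Turning to the new bond, the product has O1-C2 at 1.45 Å in the path's last minimum, and the transition state has an O1-C2 length of 2.05 Å in the transition state. The guess of 2.00 Å for O1-C2 was 0.05 Å too short. The potential approximates ωB97M-V with def2-TZVPD.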